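`CC(N)(C[CH2:3][CH2:7][OH:1])[C:8](O)=[O:4]`

Six atoms make up the ring in which everything changes: O1, H1, O4, C8, C3 and C7. The reactant is `CC(N)(CCCO)C(=O)O`, an amino acid whose quaternary carbon carries a methyl group, an amino group, the carboxylic acid and a three-carbon chain with a hydroxyl group on its last carbon. With labels it reads `CC(N)(C[CH2:3][CH2:7][OH:1])[C:8](O)=[O:4]`. C7 is the carbon that bears the hydroxyl oxygen O1, C3 is its neighbour in the chain, C8 is the acid carbon and O4 is its doubly bonded oxygen.

The products are `CC1(N)C[CH2:3][C:8]1(O)[OH:4]` and `[CH2:7]=[O:1]`. Reading the two sides against each other, C7-C3 breaks and O1-H1 breaks, while C3-C8 forms and O4-H1 forms. C7 and O1 leave as formaldehyde, so C7-O1 rises to a double bond. C8-O4 drops to a single bond, and C8 then carries two hydroxyl groups. The new C3-C8 bond closes a four-membered carbon ring, made of C3, C8, the quaternary carbon and the methylene group between that carbon and C3.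

What does the saddle point look like? How far apart are the two carbon pairs, and where does the hydrogen sit between its two oxygens? The calculation gives C3-C8 at 2.19 Å and O4-H1 at 1.11 Å and C7-C3 at 2.31 Å and O1-H1 at 1.31 Å at the transition state.

Distances alone do not say how far each bond has changed, and for that a scale is needed: the charges are IAO charges and the bond orders are of Wiberg's kind, in the IAO basis, at B3LYP-D3(BJ)/def2-SVP on the data set's geometries. On the two bonds that break, C7-C3 stands at 63% of its change in bond order at the transition state, and O1-H1 stands at 60% of its change in bond order. On the two that form, O4-H1 stands at 59% of its change in bond order, and C3-C8 stands at 41% of its change in bond order. Which of the two new bonds has come further? The calculation finds that at the transition state, C3-C8 is less advanced than O4-H1. And the two carbon-carbon bonds at C3? Here at the transition state, C3-C8 is less advanced than C7-C3. For the other three bonds, at the transition state, O4-H1, C7-C3 and O1-H1 are about equally far along.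

Does C3 carry charge while it is held between its two carbon partners? The calculation puts a charge of -0.41 e on C3 at the transition state, next to a charge of 0.45 e on C8.

Does the saddle point look like one side or the other? By the bond orders, the four forming and breaking bonds have made 56% of their change in bond order on average, and the transition state is central.

Now the energies, and a word on how they are counted: the level is B3LYP-D3/TZVP in the gas phase and the energies are given in electronic energy, unless something else is named; a barrier is counted from the reactant as the data set optimised it on its own. The RGD1 data set reports no path followed from this saddle point at a DFT level; it assigned the saddle point to this reaction with a trained classifier; the energies, at B3LYP-D3/TZVP, are the set's own, and the bond orders and charges are ours, at B3LYP-D3(BJ)/def2-SVP on the set's geometries. How high is the climb? The calculation gives a barrier of 80.9 kcal/mol in electronic energy at B3LYP-D3/TZVP in the gas phase (above the reactant as the data set optimised it on its own). How do the two sides compare? It gives a 47.7 kcal/mol reaction energy in electronic energy at B3LYP-D3/TZVP in the gas phase (between the molecules of the two sides, each as the data set optimised it on its own). For the way back, formaldehyde plus the cyclobutane diol, the calculation gives a 33.2 kcal/mol reverse barrier in electronic energy at B3LYP-D3/TZVP in the gas phase (above the separate products, each as the data set optimised it on its own).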